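Begin at the reactant end of the path, with two neutral molecules and nothing yet changed: pyridine, `c1cc[n:6]cc1`, and butyl chloride, `CCC[CH2:5][Cl:7]`. The pyridine ring has six atoms, five carbons and one nitrogen, and that nitrogen, N6, carries no hydrogen and no substituent. The other partner is a straight chain of four carbons. Its end carbon, C5, holds the chlorine, Cl7. Written out as one line, the change is `c1cc[n:6]cc1.CCC[CH2:5][Cl:7]>>CCC[CH2:5][n+:6]1ccccc1.[Cl-:7]`. The step drawn here, read from left to right, is a Menshutkin-type alkylation of an azine at nitrogen by an alkyl halide.

Read the two sides the way you read any scheme. On the left, neither molecule carries a formal charge. On the right, the ring nitrogen carries a formal positive charge and the chlorine stands alone as an anion, so the product side is a salt. Two bonds are at stake: N6-C5 forms, and C5-Cl7 breaks. The ring stays whole, and the three other chain carbons keep their bonds. C5 is the one carbon where anything changes: on the right it is bonded to N6 in place of Cl7.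

The energy between the two sides has to come from a computed path. Some ground rules for its numbers: unless something else is named, an energy here is an electronic energy at B3LYP-D3(BJ)/ma-def2-SVP (with p functions on hydrogen) in a conductor-like polarizable continuum model of acetonitrile, and a barrier is counted from the complex of the two partners; the geometries were optimised in that medium too. Charges are IAO charges and bond orders are Wiberg bond orders in the IAO basis.

What do the two changing bonds, N6-C5 and C5-Cl7, look like on the climb? 25% into the stretch of the path in which the bonds change, the electronic energy at B3LYP-D3(BJ)/ma-def2-SVP (with p functions on hydrogen) in a conductor-like polarizable continuum model of acetonitrile stands at 14.4 kcal/mol above the complex of the two partners; N6-C5 is 2.40 Å long (bond order 0.14), C5-Cl7 is 2.18 Å long (0.66).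

The atom to watch stays C5. Where does the transition state lie? The transition state comes at 40% of the stretch of the path in which the bonds change. Judged by how far the bond changes have come, the transition state is early. How high is the barrier there? The calculation gives a 16.1 kcal/mol barrier in electronic energy above the complex of the two partners at B3LYP-D3(BJ)/ma-def2-SVP (with p functions on hydrogen) in a conductor-like polarizable continuum model of acetonitrile, next to a 22.5 kcal/mol barrier in electronic energy above the complex of the two partners at ωB97M-V/def2-TZVP//B3LYP-D3(BJ)/ma-def2-SVP (with p functions on hydrogen) in a conductor-like polarizable continuum model of acetonitrile. Along the path the bonds change in one stage.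

On the other side of the barrier, look again at N6-C5 and C5-Cl7: 95% into the stretch of the path in which the bonds change, the electronic energy at B3LYP-D3(BJ)/ma-def2-SVP (with p functions on hydrogen) in a conductor-like polarizable continuum model of acetonitrile stands at 7.5 kcal/mol below the complex of the two partners; N6-C5 is 1.67 Å long (bond order 0.83), C5-Cl7 is 2.90 Å long (0.04). At 95% of that stretch the path is not yet at its end: the energy there lies 15.8 kcal/mol above the minimum at the product end of the path. The step as a whole comes out with a reaction energy of -23.3 kcal/mol in electronic energy between the minima at the two ends of the path at B3LYP-D3(BJ)/ma-def2-SVP (with p functions on hydrogen) in a conductor-like polarizable continuum model of acetonitrile. B3LYP-D3(BJ)/ma-def2-SVP puts this step's reaction energy too low: on the same geometries ωB97M-V/def2-TZVP gives -15.8 kcal/mol.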